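The step joins two molecules into one: `Clc1ccc(C[C:7]#[CH:4])cc1.C[B:5](Cl)[Cl:2]>>C[B:5](Cl)/[C:7](Cc1ccc(Cl)cc1)=[CH:4]\[Cl:2]`. The step drawn here, read from left to right, is a haloboration of an alkyne, boron and the halogen adding to one side over four centres.

On the left, C4 is the end carbon of the triple bond and carries one hydrogen. The other carbon, C7, carries a methylene group, and that group links it to a benzene ring with a chlorine at the para position. B5 carries a methyl group and two chlorines, and Cl2 is one of those chlorines. On the right, B5 is bonded to C7 and still holds its methyl group and its other chlorine, while Cl2 is bonded to C4, which keeps its hydrogen. The link C7-C4 is drawn triple on the left and double on the right. Reading the two sides against each other, two bonds form, C7-B5 and C4-Cl2, and one breaks, B5-Cl2. B5, Cl2, C4 and C7 are the four centres of the step.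

The bond orders are of Wiberg's kind, in the IAO basis. What follows is electronic energy at B3LYP-D3(BJ)/def2-SVP in the gas phase, with each barrier counted from the complex of the two partners, wherever nothing else is named. Along the path, the bond to watch is C7-B5, with the two bonds at Cl2 beside it: 1% into the stretch of the path in which the bonds change, the electronic energy at B3LYP-D3(BJ)/def2-SVP in the gas phase stands at 7.7 kcal/mol above the complex of the two partners; C7-B5 is 2.55 Å long (bond order 0.08), C4-Cl2 is 2.87 Å long (0.01), B5-Cl2 is 1.79 Å long (1.11).

How high is the barrier that the four centres have to pass on the way from the left side of the drawing to the right? The calculation finds a 22.8 kcal/mol barrier in electronic energy above the complex of the two partners at B3LYP-D3(BJ)/def2-SVP in the gas phase. Beside it stands a 24.8 kcal/mol barrier in electronic energy above the complex of the two partners at ωB97M-V/def2-TZVP//B3LYP-D3(BJ)/def2-SVP in the gas phase.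

Where does the transition state lie? 37% of the stretch of the path in which the bonds change lies before the transition state. Judged by how far the bond changes have come at the transition state, 41% on average (under 40% early, over 60% late), the transition state is central; the per cent of the stretch says where it lies on the way, which is another measure.

At that saddle point, which stands furthest along, C7-B5 or the two bonds at Cl2? At the transition state, C7-B5 is further along than C4-Cl2, and C7-B5 is further along than B5-Cl2 at the transition state.

How far along the stretch does each of the three bonds reach its midpoint? C7-B5 is half changed at 30% of the stretch of the path in which the bonds change. C4-Cl2 is half changed at 47% of that stretch, and B5-Cl2 is half changed at 49% of that stretch.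

The atom to follow next is Cl2, which is bonded to B5 on the left and to C4 on the right. Do C4-Cl2 and B5-Cl2 change together or one after the other? Along the path C4-Cl2 and B5-Cl2 change together. The path runs in one stage.

Now turn to C4-Cl2 and B5-Cl2, the bonds of the moving chlorine, with C7-B5 beside them: 74% into the stretch of the path in which the bonds change, the electronic energy at B3LYP-D3(BJ)/def2-SVP in the gas phase stands at 2.3 kcal/mol above the complex of the two partners; C7-B5 is 1.57 Å long (bond order 0.92), C4-Cl2 is 1.83 Å long (0.94), B5-Cl2 is 2.40 Å long (0.26). From the point at 74% of that stretch the energy has 12.9 kcal/mol yet to fall to the minimum at the product end of the path. The step comes out with a -10.6 kcal/mol reaction energy in electronic energy between the minima at the two ends of the path at B3LYP-D3(BJ)/def2-SVP in the gas phase.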